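Start with the drawing, before any number, and look at what sits where. Here is the fluoro member: `F[C:6]([CH:7]=[CH2:3])=[CH2:2].c1coc(C[CH:8]=[O:5])c1>>F[C:6]1=[CH:7][CH2:3][C@H:8](Cc2ccco2)[O:5][CH2:2]1`. The bromo member carries bromine on C6 instead, in the diene `C=CC(=C)Br`. The partner in both is the aldehyde `O=CCc1ccco1`.

Which atoms react? C3 and C2 are the two ends of the diene, and C8 and O5 are the carbon and oxygen of the carbonyl group. Two bonds form, C3-C8 and C2-O5, and a ring of six atoms closes. C8-O5, C2-C6 and C3-C7 drop to single bonds, and C7-C6 gains double-bond character.

Where does the change sit? The halogen stands on C6, which forms no new bond but is joined directly to C2, a reacting atom. The furan ring hangs on a methylene group attached to C8, and you find it unchanged in both members.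

What would you expect from these structures alone? The forecaster reasoned that the question was how the halogen changes the diene's ability to push electron density into C8. The forecaster reasoned that fluorine would pull density out of the whole diene. Its lone pairs should give back only part of that density. Bromine was thought to be the weaker inductive acceptor and the more polarizable atom. The forecaster concluded that the bromo diene should be the more nucleophilic partner at C3. The forecaster expected the bromo member to have the lower barrier, and it guessed a size for the gap.

For everything that follows, unless the sentence names something else, read every energy as electronic energy at ωB97M-V/def2-TZVP on geometries from B3LYP-D3(BJ)/def2-SVP in the gas phase and every barrier as measured from the separated molecules. Each member's transition state is the exo one; the endo paths are not compared here. The blind forecast that the bromo member would have the lower barrier holds: the barrier in electronic energy above the separated molecules at ωB97M-V/def2-TZVP//B3LYP-D3(BJ)/def2-SVP in the gas phase for the bromo member, 25.5 kcal/mol, is lower than that for the fluoro member, 28.9 kcal/mol. Between the two members, the barrier in electronic energy above the separated molecules at ωB97M-V/def2-TZVP//B3LYP-D3(BJ)/def2-SVP in the gas phase of the fluoro member lies 3.4 kcal/mol above that of the bromo member. Concerning that gap, the blind forecast of 1.5 kcal/mol for the gap by which the bromo member would lie below the other, both barriers taken in electronic energy above the separated molecules at ωB97M-V/def2-TZVP//B3LYP-D3(BJ)/def2-SVP in the gas phase, came out 1.9 kcal/mol too small, which counts as a hit.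

Now, what do the two transition states look like? C6 stands next to C2. Ask about C2-O5, then about C3-C8. You need one convention here: by bond order is meant the Wiberg bond order in the IAO basis, at B3LYP-D3(BJ)/def2-SVP. The two members are about the same in the C3-C8 distance, the C2-O5 distance, the mean share of their change in bond order that the two forming bonds have made and the synchronicity, all at the transition state. Along the path, the transition state is central in both members.

Where does each reaction end? The reaction energy in electronic energy between the separate, relaxed molecules of the two sides at ωB97M-V/def2-TZVP//B3LYP-D3(BJ)/def2-SVP in the gas phase for the bromo member, -30.7 kcal/mol, is lower than that for the fluoro member, -28.2 kcal/mol. Look again at the two barriers, and the barrier in electronic energy above the separated molecules at B3LYP-D3(BJ)/def2-SVP in the gas phase for the fluoro member, 23.8 kcal/mol, is higher than that for the bromo member, 20.1 kcal/mol.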